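Let's begin at the board with what sits on the reacting atoms in `CO[C:6]1=[CH:5][CH:7]=[CH:1]C1.FC[CH:9]=[O:3]>>CO[C@:6]12C[C@H:1]([CH:7]=[CH:5]1)[C@@H:9](CF)[O:3]2`. C6 carries the methoxy group and lies in a five-membered ring, joined to C1 through the ring methylene. C9 is the carbonyl carbon with the fluoromethyl group beside it, and O3 is its oxygen. Reading across the arrow, the new bond C1-C9 forms and the new bond C6-O3 forms. C9-O3 drops to a single bond, C1-C7 drops to a single bond, C5-C6 drops to a single bond, and C7-C5 rises to a double bond.

The step drawn here, read from left to right, is a hetero-Diels-Alder reaction of a diene with a heterodienophile.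

The forecaster reasoned that the ring held the diene ready for reaction. It thought that the strong carbonyl pi bond would slow the addition, and it expected the new carbon-oxygen bond to give less in return. The forecaster reasoned that two pi bonds would become two sigma bonds, and it expected the step to run downhill. It thought that the lost carbonyl pi bond would keep that gain in check.

We start the numbers with one convention: unless something else is named, an energy here is an electronic energy at ωB97M-V/def2-TZVP on geometries from B3LYP-D3(BJ)/def2-SVP in the gas phase and a barrier is counted from the separated molecules. The path computed for this step runs through the exo saddle point, though the endo one is lower in energy. The calculation gives an 11.5 kcal/mol barrier in electronic energy above the separated molecules at ωB97M-V/def2-TZVP//B3LYP-D3(BJ)/def2-SVP in the gas phase. The blind forecast of 21.0 kcal/mol for the barrier in electronic energy above the separated molecules at ωB97M-V/def2-TZVP//B3LYP-D3(BJ)/def2-SVP in the gas phase lies 9.5 kcal/mol over the calculated value.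

Now we keep the same saddle point and go through the kinds of energy, starting from that bare electronic value. With zero-point energy we write a 14.1 kcal/mol barrier in electronic energy with zero-point energy above the separated molecules at ωB97M-V/def2-TZVP//B3LYP-D3(BJ)/def2-SVP in the gas phase. The enthalpy of activation is the difference in enthalpy between the saddle point and the separated molecules, and it holds their thermal energy on top of the electronic and zero-point terms. Enthalpy gives a 13.1 kcal/mol barrier in enthalpy above the separated molecules at ωB97M-V/def2-TZVP//B3LYP-D3(BJ)/def2-SVP in the gas phase. Free energy gives a 27.4 kcal/mol barrier in free energy (harmonic, 1 atm) above the separated molecules at ωB97M-V/def2-TZVP//B3LYP-D3(BJ)/def2-SVP in the gas phase. Treating the low modes after Grimme brings us to a 27.7 kcal/mol barrier in free energy (low modes after Grimme, 1 atm) above the separated molecules at ωB97M-V/def2-TZVP//B3LYP-D3(BJ)/def2-SVP in the gas phase. The standard state is the last thing to move. With those same low modes, we arrive at a 25.8 kcal/mol barrier in free energy (low modes after Grimme, 1 M) above the separated molecules at ωB97M-V/def2-TZVP//B3LYP-D3(BJ)/def2-SVP in the gas phase.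

Next we leave the structures alone and change the method: on the geometries optimised at B3LYP-D3(BJ)/def2-SVP, the saddle point's and those of the minima on both sides, the barrier in electronic energy above the separated molecules in the gas phase comes to 7.4 kcal/mol at B3LYP-D3(BJ)/def2-SVP, 13.5 kcal/mol at B3LYP/6-31G(d), 11.3 kcal/mol at B3LYP-D3(BJ)/def2-TZVP, 8.8 kcal/mol at M06-2X/6-31G(d) and 11.5 kcal/mol at ωB97M-V/def2-TZVP.

Where does the step lead? We find a reaction energy of -11.3 kcal/mol in electronic energy between the minima at the two ends of the path at ωB97M-V/def2-TZVP//B3LYP-D3(BJ)/def2-SVP in the gas phase. We also have a reaction energy of -16.8 kcal/mol in electronic energy between the separate, relaxed molecules of the two sides at ωB97M-V/def2-TZVP//B3LYP-D3(BJ)/def2-SVP in the gas phase. The blind forecast of -16.0 kcal/mol for the reaction energy in electronic energy between the separate, relaxed molecules of the two sides at ωB97M-V/def2-TZVP//B3LYP-D3(BJ)/def2-SVP in the gas phase lies 0.8 kcal/mol over the calculated value and counts as a hit.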